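Which bonds have to be made and broken in `CC(=O)C1CC[C:2](=[O+:3][O-:4])CC1>>CC(=O)C1CC[C:2]2(CC1)[O:3][O:4]2`, and what stands at the reacting atoms on each side?

As drawn, from left to right, this step is a closure of a carbonyl oxide to a dioxirane.

The new bond is C2-O4, and C2-O3 drops to a single bond. No bond is gone outright from the drawing. The reactant is a six-membered carbocycle with an acetyl group on one ring carbon and a carbonyl oxide unit on the ring carbon opposite it. In that unit, C2 is double-bonded to O3, which bears a formal positive charge. O3 is singly bonded to O4, a terminal oxygen with a formal negative charge, and the two formal charges cancel. Besides O3, C2 carries two ring methylene carbons and no hydrogen. The product is a spiro compound in which a three-membered ring of one carbon and two oxygen atoms shares its carbon with the six-membered carbocycle. O3 and O4 bear no formal charge there, and each has two single bonds, one to C2 and one to the other oxygen. C2 now has four single bonds, to O3, to O4 and to its two ring neighbours.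

The energies are electronic, in the gas phase; one set of geometries, optimised at B3LYP-D3(BJ)/def2-SVP, serves both levels; a reaction energy is the difference between the reactant and the product, each at its lowest located minimum.

This step's reaction energy is -20.4 kcal/mol at B3LYP-D3(BJ)/def2-SVP and -18.8 kcal/mol at B3LYP-D3(BJ)/def2-TZVP; that is a shift of +1.6 kcal/mol.

For this class (32 counted steps), the median shift is +2.0 kcal/mol and eight of ten fall between +1.1 kcal/mol and +2.6 kcal/mol; this step is among those counted and lies inside that span.

With a further step of this class in hand, add 2.0 kcal/mol to its reaction energy at B3LYP-D3(BJ)/def2-SVP to estimate the one at B3LYP-D3(BJ)/def2-TZVP, usually to within 0.9 kcal/mol, as far as that span reaches from the median; the margin tells how well the one level can stand in for the other in this class, not how accurate either is.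

On this step: -20.4 kcal/mol plus 2.0 kcal/mol gives -18.4 kcal/mol, where B3LYP-D3(BJ)/def2-TZVP gives -18.8 kcal/mol; the two values lie 0.4 kcal/mol apart, inside the margin; the rule aside, 1.6 kcal/mol separates the value at B3LYP-D3(BJ)/def2-SVP from the value at B3LYP-D3(BJ)/def2-TZVP.

How often such an estimate holds was counted on some computed cases of the class; for further cases it may hold less often.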